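`[CH:1]#[N+:8][O-:2].CC(=O)O[CH:7]=[C:5](C)C`

Two bonds have to be made, C1-C7 and O2-C5, and none has to break outright: `[CH:1]#[N+:8][O-:2].CC(=O)O[CH:7]=[C:5](C)C>>CC(=O)O[C@H:7]1[CH:1]=[N:8][O:2][C:5]1(C)C`. The step drawn here, read from left to right, is a 1,3-dipolar cycloaddition of a nitrile oxide to an alkene. On the left stands the parent nitrile oxide, `[CH:1]#[N+:8][O-:2]`, whose carbon C1 carries a hydrogen, with a formal plus charge on N8 and a formal minus charge on O2. Its partner, `CC(=O)O[CH:7]=[C:5](C)C`, is an enol acetate: the acetate oxygen and a hydrogen sit on C7, and two methyl groups sit on C5. On the right stands one molecule, `CC(=O)O[C@H:7]1[CH:1]=[N:8][O:2][C:5]1(C)C`, an isoxazoline with a ring of five atoms: C1, N8, O2, C5 and C7. The way round is fixed by the drawing: O2 ends up on the carbon with the two methyl groups, and C1 on the carbon with the acetate. C1-N8 drops to a double bond. C7-C5 drops to a single bond. The formal charges on N8 and O2 are gone in the ring. The product is drawn with one configuration at C7, a stereocentre that does not exist in the alkene; C5, with its two methyl groups, is no stereocentre. Energies, geometries and harmonic frequencies alike come from B3LYP-D3(BJ)/def2-SVP, gas phase; the class is one in which two molecules become one; for both reaction energies the reactant side's energy is taken off the product side's: a difference between the separate, relaxed molecules of the two sides. The correction of this step is +5.1 kcal/mol: its reaction energy is -43.3 kcal/mol in electronic energy and -38.2 kcal/mol with zero-point energy. Every vibration keeps some energy even at absolute zero, its zero-point energy; two molecules end as one, so free motion has turned into further vibrations, and the product side holds more zero-point energy. Over all 22,029 computed steps in which two molecules become one, whatever their class, none larger than 28 non-hydrogen atoms, the middle one of the corrections is +4.5 kcal/mol; four in five stay between +3.4 kcal/mol and +5.6 kcal/mol; so a step of no known class is estimated by its electronic reaction energy plus 4.5 kcal/mol, with 1.1 kcal/mol as the margin. That margin comes from the classes counted, most of them cycloadditions, and holds less often outside them. Narrowed to this class (1,539 counted steps) the median correction is +3.8 kcal/mol and four in five fall between +3.0 kcal/mol and +4.6 kcal/mol; the step told here stands over that range. To estimate the reaction energy with zero-point energy of a further step of this class, add 3.8 kcal/mol to its electronic reaction energy and allow 0.8 kcal/mol (how far that range reaches from its median); neither margin says how accurate a reaction energy is at this level: each measures the spread of the correction. The coarser rule, worked on this step, gives -38.8 kcal/mol where the calculation has -38.2 kcal/mol: 0.6 kcal/mol apart, inside the coarser rule's margin of 1.1 kcal/mol. By the class's rule the estimate is -43.3 kcal/mol plus 3.8 kcal/mol, or -39.5 kcal/mol: a gap of 1.3 kcal/mol to the computed -38.2 kcal/mol, outside that rule's margin of 0.8 kcal/mol; of the two the rule by the count of molecules lands nearer. With the geometries unchanged, a better level, ωB97M-V/def2-TZVP, gives this step an electronic reaction energy of -50.9 kcal/mol.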